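`C/[N+:8]([O-:6])=[CH:9]/C#N.C1CC[C:5](=[S:4])C1`

The ring in which the bonds change holds five atoms at the saddle point, C9, N8, O6, C5 and S4, and they belong to the reaction `C/[N+:8]([O-:6])=[CH:9]/C#N.C1CC[C:5](=[S:4])C1>>C[N:8]1[O:6][C:5]2(CCCC2)[S:4][C@H:9]1C#N`. The step drawn here, read from left to right, is a 1,3-dipolar cycloaddition of a nitrone to a thiocarbonyl group.

What does each partner bring to that ring? The nitrone `C/[N+:8]([O-:6])=[CH:9]/C#N` brings the chain C9, N8, O6. C9 is joined to N8 by a double bond, N8 carries the formal positive charge and O6 the formal negative charge. The thiocarbonyl partner `C1CC[C:5](=[S:4])C1` brings C5 and S4, joined to each other by a double bond.

What do the reacting atoms bear? N8 carries a methyl group. C9 carries one hydrogen and a cyano group, whose carbon is bonded directly to C9. O6 is the terminal atom of the chain and bears no group, and S4 is likewise terminal. C5 has no hydrogen: its two remaining bonds go to methylene groups, and C5 is a member of a carbocycle of five carbons.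

Which bonds are made, and between which atoms? Two bonds form. C9-S4 is a new bond between the carbon that bears the cyano group and the sulfur. O6-C5 is a new bond between the oxygen and the ring carbon. The nitrone carbon thus goes to sulfur, and the nitrone oxygen goes to the thiocarbonyl carbon.

What happens to the double bonds? C9-N8 drops to a single bond, and S4-C5 drops to a single bond. Neither pair of atoms comes apart, so no bond breaks in this step as drawn.

What stands at the end of the path? The product is `C[N:8]1[O:6][C:5]2(CCCC2)[S:4][C@H:9]1C#N`, and it carries no formal charges. N8 is bonded to its methyl group, to O6 and to C9. C9 is bonded to N8, S4, the cyano group and its hydrogen, and it is drawn as a defined stereocentre. C5 is bonded to O6, S4 and the two methylene groups, so it is the one atom shared by the new ring and the carbocycle.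

How far a bond has come means the share that it has made of its change in Wiberg bond order between the path's two ends; energies are electronic, at B3LYP-D3(BJ)/def2-SVP, in the gas phase, counted from the complex of the two partners. 9.0 kcal/mol up to the saddle point, -9.4 kcal/mol from end to end of the path. The saddle point has C9-S4 at 2.44 Å (bond order 0.35) and O6-C5 at 2.01 Å (bond order 0.40). There the two forming bonds have come 41% of their way on the mean; in its class, 32 steps computed alike, the median is 34% and eight of ten lie between 28% and 39%: this step lies over the upper end of that span. These steps split at their median reaction energy, -15.2 kcal/mol: the more downhill half has its saddle points at a median of 32%, the other half at 37%: in this class the bonds have come less far at the saddle points of the more downhill steps; this step is of the less downhill half. Its class beside two others computed alike, in the order of their median reaction energies; each gives that median and the median of how far the bonds have come at the saddle points: 97 steps of the kind a gas-phase shift of a hydrogen from oxygen to silicon within the Lewis adduct of a silylene with a single water or alcohol molecule, the second half of the insertion into the O-H bond: -55.3 kcal/mol, 60%; this step's own class, 32 steps: -15.2 kcal/mol, 34%; 65 steps of the kind a sulfoxide syn elimination: +1.2 kcal/mol, 50%. On a next step of this step's class allow for 6 points to either side of the class's median: eight of ten or more of its steps lie within that; less far the more downhill that next step is. At the more reliable ωB97M-V/def2-TZVP the median reaction energy for the sulfoxide syn elimination would be about +10 kcal/mol in place of +1.2 kcal/mol.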